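In `FC(F)[C:9]1=[CH:7][C@H:3]([SiH3:2])[CH:6]=[CH:5]1>>FC(F)[C:9]1=[CH:5][C@@H:6]([SiH3:2])[CH:3]=[CH:7]1` one bond has to be made, Si2-C6, and one has to be broken, Si2-C3. The step drawn here, read from left to right, is a [1,5]-sigmatropic shift of a silyl group around a cyclopentadiene ring.

The reactant is a ring of five carbons, which run C3, C6, C5, C9 and C7 around the ring, and it carries two substituents. C3 is the one saturated ring carbon: beyond its ring neighbours C6 and C7 it bears one hydrogen and the silyl group, attached through Si2. Silicon has three hydrogens of its own, and it keeps all three on both sides of the arrow. The double bonds of the reactant are C6-C5 and C9-C7, one on each side of C3, and the single bond C5-C9 links them. C5, C6 and C7 each bear one hydrogen. C9 bears the second substituent, a difluoromethyl group, whose carbon holds two fluorines and one hydrogen; this group stays on C9 on both sides of the arrow. C3 and C6 are direct neighbours in the ring, which puts the old and the new position of silicon on adjacent carbons.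

In the product, C6 is the saturated ring carbon, bearing the silyl group and one hydrogen, and C3 bears one hydrogen. C3-C7 and C5-C9 each rise to a double bond, and C6-C5 and C9-C7 each drop to a single bond. Read without the labels, the two drawn molecules have the same connectivity and are mirror images of each other.

Gas phase, electronic energies, barriers from the reactant at its lowest located minimum; the geometries come from B3LYP-D3(BJ)/def2-SVP. From B3LYP/def2-SVP to B3LYP-D3(BJ)/def2-SVP this step's barrier goes from 14.5 kcal/mol to 14.1 kcal/mol: by -0.4 kcal/mol. Eight of ten of the 212 steps of its class computed alike show a move between -1.1 kcal/mol and +0.4 kcal/mol, with a median of -0.4 kcal/mol: this step lies inside that span. A small median move, -0.4 kcal/mol: on a next step of this class computed alike allow for 0.8 kcal/mol around the barrier at B3LYP/def2-SVP with the median added: so near the sum came to the barrier at B3LYP-D3(BJ)/def2-SVP in eight of ten or more of these steps. Held against this step: the sum, 14.1 kcal/mol, lies 0.0 kcal/mol from the barrier at B3LYP-D3(BJ)/def2-SVP, 14.1 kcal/mol: inside the allowance.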